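Student: Can you walk me through this reaction, `Br[C:3]#[N+:6][O-:7].C[C:4](C)=[N:1]CC#N>>C[C:4]1(C)[O:7][N:6]=[C:3](Br)[N:1]1CC#N`?

Tutor: Gladly, and we will take it slowly. Begin with the drawing alone, group by group. In the left-hand molecule, C3 carries a bromine atom and is joined by a triple bond to N6. N6 carries a formal positive charge and is bonded to O7, which carries a formal negative charge. In the second molecule, C4 carries two methyl groups and is joined by a double bond to N1. N1 in turn carries a methylene group, and that methylene group bears a cyano group.

Now look at the right-hand side of the arrow. There is one ring with five members, and going round it you meet C3, N1, C4, O7 and N6. The bromine atom is still on C3, the two methyl groups are still on C4, and the methylene group with its cyano group is still on N1. Reading the two sides against each other, two bonds form: C3-N1 and O7-C4. N1-C4 drops to a single bond, and C3-N6 is drawn double on the right.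

As drawn, from left to right, this step is a 1,3-dipolar cycloaddition of a nitrile oxide to an imine.

We need two conventions for the numbers. Here, energies are given in electronic energy at B3LYP-D3(BJ)/def2-SVP in the gas phase, unless something else is named, and a barrier is counted from the complex of the two partners. Also, the bond orders are of Wiberg's kind, in the IAO basis.

Now follow the path in the calculation from the reactant end, and keep your eye on the atom pairs C3 with N1 and O7 with C4. 1% into the stretch of the path in which the bonds change, the electronic energy at B3LYP-D3(BJ)/def2-SVP in the gas phase stands at 8.4 kcal/mol above the complex of the two partners; C3-N1 is 2.40 Å long (bond order 0.07), O7-C4 is 2.70 Å long (0.04).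

How high is the climb? The calculation finds a barrier in electronic energy above the complex of the two partners at B3LYP-D3(BJ)/def2-SVP in the gas phase that comes to 12.6 kcal/mol. Beside it stands a barrier in electronic energy above the complex of the two partners at ωB97M-V/def2-TZVP//B3LYP-D3(BJ)/def2-SVP in the gas phase that comes to 15.9 kcal/mol.

Where does the transition state lie? The transition state comes at 23% of the stretch of the path in which the bonds change.

How far have the two forming bonds come at that point? The two forming bonds have made 21% of their change in bond order at the transition state, on average: by that measure (under 40% early, over 60% late) it is early; where it lies on the way, in per cent of the stretch, is another measure.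

Do C3-N1 and O7-C4 change together or one after the other? Along the path O7-C4 lags behind C3-N1. C3-N1 is half changed at 36% of the stretch of the path in which the bonds change, and O7-C4 is half changed at 62% of that stretch. The path has a single stage.

Look once more at the pairs C3 with N1 and O7 with C4. 77% into the stretch of the path in which the bonds change, the electronic energy at B3LYP-D3(BJ)/def2-SVP in the gas phase stands at 19.7 kcal/mol below the complex of the two partners; C3-N1 is 1.45 Å long (bond order 0.98), O7-C4 is 1.83 Å long (0.63).

The point at 77% of that stretch is not the path's end: its energy stands 18.5 kcal/mol above the minimum at the product end of the path. The calculation gives a -38.2 kcal/mol reaction energy in electronic energy between the minima at the two ends of the path at B3LYP-D3(BJ)/def2-SVP in the gas phase.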